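`[RhH:5]<-1(<-[C-]#[O+])(<-[CH2:1]=[CH:4]1Cn1c2cncnc2n(-c2ccccc2F)c1=O)(<-[C-]#[O+])<-[P:3](C)(C)c1ccccc1`

The fused pyrimidine and imidazolone rings, the fluorophenyl group on one ring nitrogen and the methylene link to C4 stay untouched on both sides of the step. The step is drawn here: `[RhH:5]<-1(<-[C-]#[O+])(<-[CH2:1]=[CH:4]1Cn1c2cncnc2n(-c2ccccc2F)c1=O)(<-[C-]#[O+])<-[P:3](C)(C)c1ccccc1>>[Rh:5](<-[P:3](c1ccccc1)(C)C)([C@@H:4](Cn1c2cncnc2n(-c2c(cccc2)F)c1=O)[CH3:1])(<-[C-]#[O+])<-[C-]#[O+]`. In kind, the step is an insertion of an alkene into a rhodium-hydrogen bond that gives the branched alkyl. In the starting complex Rh5 bears dimethylphenylphosphine and two carbon monoxide ligands. The drawing gives the alkene as one side-on hold, with C1 and C4 both lending electrons to Rh5, and H5 sits on the metal beside it. C1 is the terminal alkene carbon, and C4 is the inner one that carries the methylene link. After the step C1 is a methyl group on C4, and Rh5 keeps C4 as its alkyl carbon. Behind both geometries and energies stands OrbMol v2 (a neural network potential). As drawn, C1-H5 forms, and Rh5-H5 and Rh5-C1 break. The alkene starts turned across the bond from Rh5 to H5 and must line up on the way.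

The drawing leaves questions open. How far has H5 travelled from Rh5 toward C1 at the top of the barrier? Does Rh5 still hold C1 there? How far has the alkene bond gone toward a single bond? How much energy does the climb take, and where does the final form lie?

The geometry takes the hydrogen first. In the starting form Rh5-H5 is 1.57 Å, at the top of the barrier 1.62 Å, and at the top of the barrier C1-H5 is 1.64 Å, in the final form 1.09 Å. Rh5-C1 is 2.24 Å at the top of the barrier, and Rh5-C4 is 2.12 Å at the top of the barrier. In the starting form C4-C1 is 1.39 Å, at the top of the barrier 1.43 Å, in the final form 1.53 Å. The angles at the metal and the hydrogen describe the ring of contacts through Rh5, H5, C1 and C4. At the top of the barrier the angle C4-Rh5-H5 comes to 78°, and the angle Rh5-H5-C1 is 87° at the top of the barrier. Rh5-P3 passes from 2.35 Å in the starting form to 2.31 Å at the top of the barrier.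

The energies answer the remaining questions. OrbMol v2 imitates ωB97M-V/def2-TZVPD, and a small network trained at this level on like steps corrected its electronic energies. Zero-point energy is not part of the electronic energies, while a hydrogen moves in this step. The measure is gas-phase electronic energy, from the starting minimum. The step needs a climb of 14.4 kcal/mol to the saddle point. A single initial conformer lies behind the barrier. The second minimum sits 8.6 kcal/mol below the first. The final form then faces 23.0 kcal/mol for the reverse step. Forms with the ligands rearranged were not computed.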